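Student: How far apart do the barriers of this step lie between two kinds of calculation, and what do I allow for on a next step of its class?

Tutor: Begin with what sits on the reacting atoms in `C[CH:6](C)[C@@:2](C)(N)[C:3](N)=O>>C[C:6](C)=[C:2](C)N.N[CH:3]=O`. C2 is a stereocentre bearing a methyl group and an amino group, and it is bonded to both C3 and C6. C3 is the carbonyl carbon of a primary amide. C6 carries two methyl groups and H6. In this step, as in every member of its class, a carbon-hydrogen bond forms, a carbon-carbon bond breaks, a carbon-hydrogen bond breaks and a carbon-carbon single bond becomes a double bond; the members are steps that start from one molecule, all from two public data sets and recomputed here. The class takes in which changing bonds share an atom and leaves out all else in a structure; in size the members go up to 10 non-hydrogen atoms. The reactant is one molecule, a primary amide with an amino group on the carbon beside its carbonyl. H6 passes from C6 to C3: C6-H6 breaks and C3-H6 forms. C2-C3 breaks in the same step, and C2-C6 rises to a double bond. At the saddle point the reacting atoms form a ring of four atoms. The one molecule gives two: the enamine `C[C:6](C)=[C:2](C)N`, new in its C2-C6 double bond, with a methyl group and an amino group on C2 and two methyl groups on C6, and formamide `N[CH:3]=O`, where C3 now bears the former H6 beside its amino group and oxygen.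

Geometries from B3LYP-D3(BJ)/def2-SVP; on them electronic energies in the gas phase, barriers from the minimum at the reactant end of the path. The barrier of this step: 89.1 kcal/mol at B3LYP/def2-SVP; 89.0 kcal/mol at B3LYP-D3(BJ)/def2-SVP; the move, -0.1 kcal/mol. The class's own record, 309 steps computed alike: a median move of -0.2 kcal/mol, eight of ten from -0.6 kcal/mol to +0.3 kcal/mol: this step lies inside that span. The class's median move, -0.2 kcal/mol, is small: what counts on a next step of this class computed alike is the allowance: the barrier at B3LYP/def2-SVP with the median added came within 0.5 kcal/mol of the barrier at B3LYP-D3(BJ)/def2-SVP in eight of ten or more of these steps. Left as it stands, this step's 89.1 kcal/mol at B3LYP/def2-SVP lies 0.1 kcal/mol from its barrier at B3LYP-D3(BJ)/def2-SVP; the sum with the median, 88.9 kcal/mol, is 0.1 kcal/mol off, within the allowance. This step belongs to the 309 steps counted.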